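A: The bonds to make and break can be read off this drawing: `c1c(C(/[CH:8]=[CH:1]/c2c(cccc2)-c2ccc(F)cc2)=O)ccc(OC)c1O.C1[CH:7]=[CH:4][CH:2]=[CH:5]1>>[C@H:1]1(c2c(-c3ccc(cc3)F)cccc2)[C@H:8](C(=O)c2cc(O)c(cc2)OC)[C@@H:7]2C[C@H:5]1[CH:2]=[CH:4]2`. C1-C5 and C8-C7 form, and no bond breaks as drawn. C8-C1 becomes a single bond, and so do C5-C2 and C4-C7, while C2-C4 becomes a double bond. The drawing shows a Diels-Alder reaction.

B: What sits on the reacting atoms?

A: C8 carries the carbonyl group, whose other side is a ring bearing methoxy and hydroxy groups. C1 carries a phenyl ring with a fluorophenyl group on its neighbouring ring carbon. In the cyclopentadiene, C5 and C7 are both bonded to the ring methylene.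

B: That leaves three questions. How do the two new bonds compare at the saddle point, which partner gives up charge, and how high does the barrier lie?

A: Take the geometry. C1-C5 in the transition structure, 2.18 Å, and C8-C7, 2.21 Å, are about the same.

B: And once those bonds exist?

A: C1-C5 at 1.57 Å in the path's last minimum, and C8-C7 at 1.55 Å at the end of the path.

B: What do the bond orders say about the saddle point?

A: For clarity, GFN2-xTB supplied the Wiberg bond orders and the charges. The new bonds carry a C1-C5 bond order of 0.33 at the saddle point and a C8-C7 bond order of 0.31. The bonds drawn double in the reactants carry a C8-C1 bond order of 1.42, a C5-C2 bond order of 1.45 and a C4-C7 bond order of 1.47. The ring bond drawn single between the two double bonds of the cyclopentadiene carries a C2-C4 bond order of 1.40.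

B: Which partner gives up charge?

A: The cyclopentadiene has given up electron density at the transition state, and the substrate has taken up electron density at the saddle point.

B: Now the energy. How high does the barrier lie?

A: For the energies, counting starts at the isolated molecules, with gas-phase electronic energy. The source of the energies and structures is OrbMol v2, which is a neural network potential. The potential aims to copy ωB97M-V/def2-TZVPD. A small network taught on like steps at the potential's target DFT level corrected geometries and energies alike. The calculation arrives at a barrier that comes to 14.7 kcal/mol. One starting conformer lies behind the barrier.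

B: And across the whole step?

A: Here the computed figure is an energy of reaction of -29.6 kcal/mol between the isolated, relaxed molecules of both sides. The carbonyl group on the alkene lies away from the diene (exo), and the other approach is not told here.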